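`c1ccc(S[C:4]([CH:3]=[CH2:6])=[CH2:2])cc1.N#C[C:5]#[C:8]C#N`

How high is the barrier of this step, and what does "the barrier" mean when one saddle point can be quoted as several numbers?

Begin with the drawing. A phenylthio group sits on C4, between the diene atoms C2 and C3, and a cyano group sits on each of the alkyne carbons C5 and C8. The whole step reads `c1ccc(S[C:4]([CH:3]=[CH2:6])=[CH2:2])cc1.N#C[C:5]#[C:8]C#N>>N#C[C:5]1=[C:8](C#N)[CH2:2][C:4](Sc2ccccc2)=[CH:3][CH2:6]1`. C6-C5 and C2-C8 form, and the product holds a ring of six atoms. C3-C4 rises to a double bond in the same step, while C2-C4 and C3-C6 drop to single bonds and the C5-C8 triple bond drops to a double bond. As drawn, from left to right, this step is a Diels-Alder reaction with an alkyne as the dienophile.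

The forecaster reasoned that the sulfur lone pair would push electron density into the diene and that the two cyano groups would pull it from the triple bond. That pairing should lower the barrier against an unactivated diene and alkyne. The bending of the linear alkyne carbons was thought to offset part of this activation. The forecaster reasoned that two new carbon-carbon single bonds would be gained for the pi bonds given up. It expected addition to an alkyne to release more energy than addition to an alkene.

To put a figure on the climb, one convention comes first: energies are given in electronic energy at ωB97M-V/def2-TZVP//B3LYP-D3(BJ)/def2-SVP in the gas phase and a barrier is counted from the separated molecules, unless something else is named. On that footing the calculation has a 13.5 kcal/mol barrier at ωB97M-V/def2-TZVP//B3LYP-D3(BJ)/def2-SVP in the gas phase, in electronic energy, above the separated molecules. The blind forecast of 14.0 kcal/mol for the barrier in electronic energy above the separated molecules at ωB97M-V/def2-TZVP//B3LYP-D3(BJ)/def2-SVP in the gas phase was 0.5 kcal/mol too high, which counts as a hit.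

The separated molecules are one starting point, and the complex of the two partners is another. From that minimum the same saddle point stands at a 17.3 kcal/mol barrier at ωB97M-V/def2-TZVP//B3LYP-D3(BJ)/def2-SVP in the gas phase, in electronic energy, above the complex of the two partners.

The two zeros can also be compared on the method that produced the geometries. Counted from the complex of the two partners the barrier in electronic energy at B3LYP-D3(BJ)/def2-SVP in the gas phase is 5.2 kcal/mol higher than counted from the separated molecules. Keep basis-set superposition in mind: with a double-zeta basis, partners that sit close use each other's basis functions, so the complex and the saddle point both come out a few kcal/mol too low relative to the separated molecules.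

Next comes the method itself, with every structure left as it stands. Keeping the structures of the saddle point and of the minima on both sides as B3LYP-D3(BJ)/def2-SVP gave them, the barrier in electronic energy above the separated molecules in the gas phase is 7.6 kcal/mol at B3LYP-D3(BJ)/def2-SVP, 13.7 kcal/mol at M06-2X/def2-TZVP, 6.1 kcal/mol at PBE0-D3(BJ)/def2-SVP, 13.8 kcal/mol at ωB97X-D/def2-TZVP and 13.5 kcal/mol at ωB97M-V/def2-TZVP. Each shift can be read on its own. Going from B3LYP-D3(BJ)/def2-SVP to M06-2X/def2-TZVP//B3LYP-D3(BJ)/def2-SVP, in electronic energy in the gas phase, raises the barrier, counted from the separated molecules, by 6.1 kcal/mol, and going from B3LYP-D3(BJ)/def2-SVP to ωB97X-D/def2-TZVP//B3LYP-D3(BJ)/def2-SVP, in electronic energy in the gas phase, raises the barrier, counted from the separated molecules, by 6.2 kcal/mol. In the other direction, going from B3LYP-D3(BJ)/def2-SVP to PBE0-D3(BJ)/def2-SVP//B3LYP-D3(BJ)/def2-SVP, in electronic energy in the gas phase, lowers the barrier, counted from the separated molecules, by 1.5 kcal/mol.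

That leaves the place where the step leads. The path ends with a reaction energy of -69.0 kcal/mol at ωB97M-V/def2-TZVP//B3LYP-D3(BJ)/def2-SVP in the gas phase, in electronic energy, between the minima at the two ends of the path. A second figure is a reaction energy of -63.8 kcal/mol at B3LYP-D3(BJ)/def2-SVP in the gas phase, in electronic energy, between the minima at the two ends of the path. Beside these stands a reaction energy of -72.8 kcal/mol at ωB97M-V/def2-TZVP//B3LYP-D3(BJ)/def2-SVP in the gas phase, in electronic energy, between the separate, relaxed molecules of the two sides. The blind forecast of -45.0 kcal/mol for the reaction energy in electronic energy between the separate, relaxed molecules of the two sides at ωB97M-V/def2-TZVP//B3LYP-D3(BJ)/def2-SVP in the gas phase was 27.8 kcal/mol too high.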